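`c1cc([Se:7]c2ccoc2)co1.C1CC1[C:9](=[O:5])[O:6][OH:2]`

Look at the selenium atom Se7 in the left-hand molecule. It carries two furan rings, each a five-membered ring with one oxygen, and each is joined to Se7 through a carbon that has no bond to the ring oxygen. Now look at the other molecule. Its carbon C9 bears a three-membered carbon ring, a double bond to O5 and a single bond to O6; O6 is bonded to O2, and O2 carries H2. So you have two linked oxygens with a hydrogen on the end of the chain, right beside a carbonyl group. Here is the step as drawn: `c1cc([Se:7]c2ccoc2)co1.C1CC1[C:9](=[O:5])[O:6][OH:2]>>c1cc([Se:7](c2ccoc2)=[O:2])co1.C1CC1[C:9]([OH:5])=[O:6]`. The step drawn here, read from left to right, is an oxidation of a selenide to the selenoxide by a peracid.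

What must change? Read it off the two sides. Se7-O2 forms and O2-O6 breaks, so O2 passes over to selenium. O2-H2 breaks and H2-O5 forms, so the hydrogen ends up on O5. At the carbon, C9-O5 drops to a single bond and O6-C9 rises to a double bond.

How high is the saddle point on this path, and how much energy does the step release? The saddle point and the minima on both sides were optimised at B3LYP-D3(BJ)/def2-SVP, and each further level you will meet is a single point on those structures. The setting, unless another is named: electronic energy, B3LYP-D3(BJ)/def2-SVP, the gas phase, with a barrier measured from the separated molecules. The calculation gives a barrier that comes to 3.4 kcal/mol above the separated molecules, in electronic energy at B3LYP-D3(BJ)/def2-SVP in the gas phase. For the whole step, it yields a reaction energy that comes to -20.5 kcal/mol between the separate, relaxed molecules of the two sides, in electronic energy at B3LYP-D3(BJ)/def2-SVP in the gas phase.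

So what does each other level give on those same structures? Begin by keeping the functional and swapping the basis set. That single point comes out with a barrier that comes to 3.2 kcal/mol above the separated molecules, in electronic energy at B3LYP-D3(BJ)/6-31G(d)//B3LYP-D3(BJ)/def2-SVP in the gas phase. Its figure for the whole step is a reaction energy that comes to -18.8 kcal/mol between the separate, relaxed molecules of the two sides, in electronic energy at B3LYP-D3(BJ)/6-31G(d)//B3LYP-D3(BJ)/def2-SVP in the gas phase. And the shift? Going from B3LYP-D3(BJ)/def2-SVP to B3LYP-D3(BJ)/6-31G(d)//B3LYP-D3(BJ)/def2-SVP, in electronic energy in the gas phase, moves the barrier, counted from the separated molecules, by 0.2 kcal/mol: the two values count as about the same.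

Now stay on that basis set and take the dispersion correction away. The calculation then arrives at a barrier that comes to 8.4 kcal/mol above the separated molecules, in electronic energy at B3LYP/6-31G(d)//B3LYP-D3(BJ)/def2-SVP in the gas phase. The step as a whole comes to a reaction energy that comes to -17.7 kcal/mol between the separate, relaxed molecules of the two sides, in electronic energy at B3LYP/6-31G(d)//B3LYP-D3(BJ)/def2-SVP in the gas phase. What is the shift this time? Going from B3LYP-D3(BJ)/def2-SVP to B3LYP/6-31G(d)//B3LYP-D3(BJ)/def2-SVP, in electronic energy in the gas phase, raises the barrier, counted from the separated molecules, by 5.0 kcal/mol.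

One more level remains: another functional, on the basis set that the geometries were found with. Here you get a barrier that comes to 14.3 kcal/mol above the separated molecules, in electronic energy at ωB97X-D/def2-SVP//B3LYP-D3(BJ)/def2-SVP in the gas phase. For the whole step, this single point has a reaction energy that comes to -20.5 kcal/mol between the separate, relaxed molecules of the two sides, in electronic energy at ωB97X-D/def2-SVP//B3LYP-D3(BJ)/def2-SVP in the gas phase. And against the geometry's own level? Going from B3LYP-D3(BJ)/def2-SVP to ωB97X-D/def2-SVP//B3LYP-D3(BJ)/def2-SVP, in electronic energy in the gas phase, raises the barrier, counted from the separated molecules, by 10.9 kcal/mol.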